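Student: When somebody quotes "the barrier" for this ring closure, which number is meant?

Tutor: Look at the drawn structures before any number. In `CC(=O)[N-:7][N+:2](C)=[CH2:1]` the methylene carbon C1 is doubly bonded to N2, which carries a methyl group and the positive formal charge. Next to N2 stands N7, with the negative formal charge and an acetyl group. In `C[C:9](C=O)=[CH2:8]` C8 is a plain methylene end, while C9 carries a methyl group and the aldehyde group. Two new bonds are needed: C1-C9 forms and N7-C8 forms. C1-N2 drops to a single bond, and C9-C8 drops to a single bond as well. The product `CC(=O)N1C[C@](C)(C=O)CN1C` has a five-membered ring, and the transition state studied is the endo one, with the aldehyde's carbonyl group s-cis to the C9-C8 double bond.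

From the structures alone, the forecaster reasoned that the acetyl group spreads out the negative charge and should make the first molecule slower to react. It thought the aldehyde group would partly make up for this. The forecaster judged that the exchange of two pi bonds for two sigma bonds should release energy, and that the lost conjugation with the acetyl group would take some of it back.

Now a convention is needed: what follows is electronic energy at ωB97M-V/def2-TZVP on geometries from B3LYP-D3(BJ)/def2-SVP in the gas phase wherever nothing else is named, with each barrier counted from the separated molecules. For the height of the saddle point, the blind forecast of 13.0 kcal/mol for the barrier in electronic energy above the separated molecules at ωB97M-V/def2-TZVP//B3LYP-D3(BJ)/def2-SVP in the gas phase came out 5.0 kcal/mol too high. The blind forecast of -32.0 kcal/mol for the reaction energy in electronic energy between the separate, relaxed molecules of the two sides at ωB97M-V/def2-TZVP//B3LYP-D3(BJ)/def2-SVP in the gas phase came out 12.1 kcal/mol too high.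

The same saddle point carries several values, one for each way of evaluating the energy: on the geometries optimised at B3LYP-D3(BJ)/def2-SVP, the saddle point's and those of the minima on both sides, the barrier in electronic energy above the separated molecules in the gas phase comes to 1.6 kcal/mol at B3LYP-D3(BJ)/def2-SVP, 4.9 kcal/mol at PBE0-D3(BJ)/def2-TZVP, 4.1 kcal/mol at ωB97X-D/def2-SVP and 8.0 kcal/mol at ωB97M-V/def2-TZVP. Seen as steps away from the geometry's own method, going from B3LYP-D3(BJ)/def2-SVP to PBE0-D3(BJ)/def2-TZVP//B3LYP-D3(BJ)/def2-SVP, in electronic energy in the gas phase, raises the barrier, counted from the separated molecules, by 3.3 kcal/mol. In the other case, going from B3LYP-D3(BJ)/def2-SVP to ωB97X-D/def2-SVP//B3LYP-D3(BJ)/def2-SVP, in electronic energy in the gas phase, raises the barrier, counted from the separated molecules, by 2.5 kcal/mol.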